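Let us start with what both paths share. On the board we have one five-membered ring, `C[C@H:7]1[CH:8]=[C:9](c2ccccc2Cl)[CH2:2][C:5]1=[O:3]`. C5 carries the carbonyl oxygen O3, C7 carries a methyl group, C9 carries the chlorophenyl group, C2 is the methylene group between C9 and C5, and C8 and C9 share the double bond of the ring. C5 is bonded to two ring carbons, C7 and C2, and these two neighbours are plainly different atoms in the drawing.

Both paths pull C5 out of that ring. C7-C5 breaks and C2-C5 breaks, and these are the two bonds that go. C5 leaves with O3 as carbon monoxide, `[C-]#[O+]`, and C5-O3 rises to a triple bond. The other four ring atoms open into a chain: C7-C8 rises to a double bond, C9-C2 rises to a double bond, and C8-C9 drops to a single bond. With its labels, the whole change reads `C[C@H:7]1[CH:8]=[C:9](c2ccccc2Cl)[CH2:2][C:5]1=[O:3]>>C/[CH:7]=[CH:8]\[C:9](c1ccccc1Cl)=[CH2:2].[C-:5]#[O+:3]`.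

The list of changing bonds is the same on both paths, so where is the fork? It lies in the name of the new alkene. The Z-alkene path ends in `[CH2:2]=[C:9](/[CH:8]=[CH:7]\C)c1ccccc1Cl`, and the E-alkene path ends in `[CH2:2]=[C:9](/[CH:8]=[CH:7]/C)c1ccccc1Cl`. The starting rings are drawn with opposite handedness at C7, `C[C@H]1C=C(c2ccccc2Cl)CC1=O` for the Z-alkene path and `C[C@@H]1C=C(c2ccccc2Cl)CC1=O` for the E-alkene path. These are mirror images, and either enantiomer can take either path.

We want a yardstick for the bonds before we go on: bond orders are Wiberg bond orders in the IAO basis, at B3LYP-D3(BJ)/def2-SVP. Now let us write down what is open. Do C7-C5 and C2-C5 stretch evenly on each path? How high is each barrier? What differs between the two transition states? The drawing alone leaves all of this open, so we draw two columns, one for each path.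

Take the Z-alkene path. Its saddle point shows lengths of 2.12 Å for C7-C5 and 2.14 Å for C2-C5 at the Z-alkene transition state. C7-C5 at the Z-alkene transition state, 2.12 Å, and C2-C5, 2.14 Å, are about the same. In bond order, C7-C5 has covered 59% of the way to its product bond order at the Z-alkene transition state, and C2-C5 has covered 59% of the way to its product bond order.

Now the second column, with the same two bonds on the E-alkene path. The saddle point there has lengths of 2.19 Å for C7-C5 and 2.03 Å for C2-C5 at the E-alkene transition state. C7-C5 at the E-alkene transition state, 2.19 Å, is longer than C2-C5, 2.03 Å. Reading the bond order of the one bond, C7-C5 has covered 62% of the way to its product bond order at the E-alkene transition state. For the other, C2-C5 has covered 52% of the way to its product bond order.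

Both columns now hold a structure, and we can ask how high each one stands. For the energies, the level is ωB97M-V/def2-TZVP//B3LYP-D3(BJ)/def2-SVP in the gas phase and the energies are given in electronic energy, unless something else is named; a barrier is counted from the reactant at its lowest located minimum. Setting the two side by side, going from the Z-alkene path to the E-alkene path lowers the barrier in electronic energy above the reactant at its lowest located minimum at ωB97M-V/def2-TZVP//B3LYP-D3(BJ)/def2-SVP in the gas phase by 5.3 kcal/mol, from 59.8 kcal/mol to 54.5 kcal/mol. On these barriers, the E-alkene path is favoured over the Z-alkene path, of the paths computed.

What differs between the two transition states? We take one bond at a time, beginning with the bond to the carbon that bears the methyl group. C7-C5 at the E-alkene transition state, 2.19 Å, is longer than that bond at the Z-alkene transition state, 2.12 Å. In bond order, the share of its change in bond order that C7-C5 has made at the Z-alkene transition state, 59%, and that at the E-alkene transition state, 62%, are about the same.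

Next comes the bond to the methylene carbon. C2-C5 at the E-alkene transition state, 2.03 Å, is shorter than that bond at the Z-alkene transition state, 2.14 Å. As for bond order, the share of its change in bond order that C2-C5 has made at the Z-alkene transition state, 59%, is larger than that at the E-alkene transition state, 52%.

How evenly do the two bonds go on the Z-alkene path? C2-C5 and C7-C5 are about equally far along at the Z-alkene transition state. And where on the way from reactant to products do the saddle points stand? The transition state is central in both paths.

The two ends of each reaction still need a line on the board. The reaction energy in electronic energy between the separate, relaxed molecules of the two sides at ωB97M-V/def2-TZVP//B3LYP-D3(BJ)/def2-SVP in the gas phase on the E-alkene path, 23.5 kcal/mol, is lower than that on the Z-alkene path, 26.2 kcal/mol.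

One more pair of barriers belongs there as well, from the method that gave the geometries. The barrier in electronic energy above the reactant at its lowest located minimum at B3LYP-D3(BJ)/def2-SVP in the gas phase on the Z-alkene path, 57.2 kcal/mol, is higher than that on the E-alkene path, 52.1 kcal/mol.

Does the C7-C5 distance at the transition state go along with the barrier here?

In this pair the lower barrier in electronic energy above the reactant at its lowest located minimum at ωB97M-V/def2-TZVP//B3LYP-D3(BJ)/def2-SVP in the gas phase goes with the longer C7-C5 distance at the transition state.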